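`C[C:5]1=[CH:4][C@H:3]2[C:10](=O)[O:9][C@:8]1(C(F)(F)F)[CH:2]=[CH:11]2>>O=[C:10]=[O:9].C[c:5]1[c:8](C(F)(F)F)[cH:2][cH:11][cH:3][cH:4]1`

`CO[C@:8]12[CH:2]=[CH:11][C@H:3]([C:10](=O)[O:9]1)[CH:4]=[C:5]2C>>CO[c:8]1[cH:2][cH:11][cH:3][cH:4][c:5]1C.O=[C:10]=[O:9]`

Read from left to right, both reactions drawn here are of one class: each is a retro-Diels-Alder loss of carbon dioxide from the bicyclic adduct of a 2-pyrone and an alkyne.

The single change between the two structures is the group on C8: a trifluoromethyl group in the trifluoromethyl member, a methoxy group in the methoxy member. Everything else in the two reactants is drawn alike. Each reactant is a bicyclic molecule whose bridgehead atoms, C8 and C3, are joined by three bridges of two atoms each. One bridge is the C2-C11 double bond. Another is the C4-C5 double bond, with C5 attached to C8 and carrying a methyl group. The third is an ester unit, in which O9 is bonded to C8 and the carbonyl carbon C10 to C3. In both members the same two bonds break, C3-C10 and C8-O9, and no bond forms between atoms that were apart. The O9-C10 bond rises to a double bond, and this bridge leaves as carbon dioxide. The changed group stands directly on a reacting atom: C8 is one end of the breaking C8-O9 bond. The six carbons C8, C2, C11, C3, C4 and C5 make up the ring of the other product, a benzene ring that keeps the methyl group on C5 and the changed group on C8.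

Electronic energy and the gas phase apply to every barrier here; which barrier is the lower is said only for gaps over 1.0 kcal/mol; both members' barriers are counted from the reactant at its lowest located minimum; the energies at both levels rest on the geometries optimised at B3LYP-D3(BJ)/def2-SVP. The barriers at B3LYP-D3(BJ)/def2-SVP are 16.1 kcal/mol for the trifluoromethyl member and 7.6 kcal/mol for the methoxy member; the gap is 8.5 kcal/mol, and the lower barrier is the methoxy member's. At ωB97M-V/def2-TZVP the barrier is 21.6 kcal/mol for the trifluoromethyl member and 11.5 kcal/mol for the methoxy member; between the two lies a gap of 10.1 kcal/mol, the methoxy member being the lower. From B3LYP-D3(BJ)/def2-SVP to ωB97M-V/def2-TZVP the trifluoromethyl member's barrier moves by +5.5 kcal/mol and the methoxy member's by +3.9 kcal/mol; the gap, the methoxy member's barrier less the trifluoromethyl member's, goes from -8.5 kcal/mol to -10.1 kcal/mol: a move of 1.6 kcal/mol. Among 329 counted pairs that 247 reactions of the class form, 4.9 kcal/mol is the median size of a barrier's move and 0.2 kcal/mol that of a gap's; eight of ten gaps move by 0.4 kcal/mol or less; of the 129 pairs whose gap is called at B3LYP-D3(BJ)/def2-SVP, the order at ωB97M-V/def2-TZVP is the same in 118, the reverse in none and too close to call in 11; this pair is one of those counted. Turning to a further pair of the class, the gap at B3LYP-D3(BJ)/def2-SVP carries over to ωB97M-V/def2-TZVP as it is, within 0.4 kcal/mol in eight cases of ten; the barriers themselves move at least twice as far: 4.9 kcal/mol in the median against 0.2 kcal/mol; these numbers leave aside how near either level comes to the truth. With 1.6 kcal/mol, the move of this pair's gap lies beyond the allowance of 0.4 kcal/mol; the pair's order holds: the methoxy member has the lower barrier at B3LYP-D3(BJ)/def2-SVP and at ωB97M-V/def2-TZVP.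

How often such an estimate holds was counted on some computed cases of the class; for further cases it may hold less often.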